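Two carbons flank the ring oxygen of `Cl[c:3]1o[cH:1][cH:6][cH:9]1`: C3 bears a chlorine and C1 bears a hydrogen. In `COC(=O)[C:5](Cl)=[CH2:2]` the alkene ends differ: C5 bears a chlorine and the ester group, and C2 is a bare methylene end. C3 and C1 are the termini of the diene, and each can bond to either alkene end. On the ortho paths, C3-C5 and C1-C2 form. On the meta paths, C3-C2 and C1-C5 form. Whichever pairing is taken, the reacting atoms form a ring of six atoms at the transition state, C2-C5 drops to a single bond and C9-C6 rises to a double bond. Each pairing comes in an endo and an exo form, and four paths stand at the fork. The endo meta path leads to `COC(=O)[C@@]1(Cl)C[C@@]2(Cl)C=C[C@@H]1O2`, the exo ortho path to `COC(=O)[C@@]1(Cl)C[C@@H]2C=C[C@@]1(Cl)O2`, the endo ortho path to `COC(=O)[C@@]1(Cl)C[C@H]2C=C[C@]1(Cl)O2` and the exo meta path to `COC(=O)[C@]1(Cl)C[C@@]2(Cl)C=C[C@@H]1O2`.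

From the structures alone, the forecaster reasoned that lone-pair donation from the chlorine on C3 would place the largest occupied-orbital coefficient on C1. It reasoned that the ester and chlorine would withdraw from the alkene and would place the largest empty-orbital coefficient on C2. The forecaster expected that pairing C1 with C2 would give the best overlap, and that the meta paths would lie above the ortho paths. The forecaster thought that the ester would find orbital contact with the developing diene system in the endo arrangement, and that each endo path would lie slightly below its exo partner. The forecaster judged that this endo gap would be small beside the regiochemical gap. The forecaster expected that the barriers would rise in the order endo ortho, exo ortho, endo meta, exo meta.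

Unless something else is named, an energy here is an electronic energy at ωB97M-V/def2-TZVP on geometries from B3LYP-D3(BJ)/def2-SVP in the gas phase, and a barrier is counted from the separated molecules. The blind forecast that the barriers would rise in the order the endo ortho path, the exo ortho path, the endo meta path and the exo meta path stays open: the calculation does not settle it: in rising order of the barrier in electronic energy above the separated molecules at ωB97M-V/def2-TZVP//B3LYP-D3(BJ)/def2-SVP in the gas phase: the endo ortho path, 17.9 kcal/mol, and the endo meta path, 18.1 kcal/mol, and the exo ortho path, 18.2 kcal/mol, and the exo meta path, 18.8 kcal/mol, about the same.

The saddle points can now be taken path by path. By bond order is meant the Wiberg bond order in the IAO basis, at B3LYP-D3(BJ)/def2-SVP. In the calculation, the endo meta path reaches its transition state with 1.94 Å for C3-C2 and 2.38 Å for C1-C5 at the transition state of the endo meta path. The two forming bonds have made 42% of their change in bond order on average. The same saddle point also carries a barrier on the endo meta path of 13.9 kcal/mol in electronic energy above the separated molecules at B3LYP-D3(BJ)/def2-SVP in the gas phase.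

The exo ortho path comes to 2.56 Å for C3-C5 and 1.87 Å for C1-C2 at the transition state of the exo ortho path. The two forming bonds have made 42% of their change in bond order on average. Its computed saddle point also carries a barrier on the exo ortho path of 12.3 kcal/mol in electronic energy above the separated molecules at B3LYP-D3(BJ)/def2-SVP in the gas phase.

The endo ortho path shows 2.58 Å for C3-C5 and 1.87 Å for C1-C2 at the transition state of the endo ortho path. The two forming bonds have made 41% of their change in bond order on average. Alongside this stands a barrier on the endo ortho path of 12.4 kcal/mol in electronic energy above the separated molecules at B3LYP-D3(BJ)/def2-SVP in the gas phase.

The exo meta path has 1.92 Å for C3-C2 and 2.43 Å for C1-C5 at the transition state of the exo meta path. The two forming bonds have made 42% of their change in bond order on average. Here the optimised structure carries a barrier on the exo meta path of 14.2 kcal/mol in electronic energy above the separated molecules at B3LYP-D3(BJ)/def2-SVP in the gas phase.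

The series as a whole spans a range of 0.9 kcal/mol between the lowest and the highest value of the barrier in electronic energy above the separated molecules at ωB97M-V/def2-TZVP//B3LYP-D3(BJ)/def2-SVP in the gas phase in the series. The barrier in electronic energy above the separated molecules at ωB97M-V/def2-TZVP//B3LYP-D3(BJ)/def2-SVP in the gas phase of the endo meta path and that of the endo ortho path lie 0.2 kcal/mol apart, which counts as about the same. The endo ortho path and the endo meta path lie too close to name a winner.

What then distinguishes the four saddle points? The first question is how the two forming bonds stand against each other on each path. On the ortho side, at the transition state of the exo ortho path, C3-C5 is less advanced than C1-C2, and at the transition state of the endo ortho path, C1-C2 is further along than C3-C5. On the meta side, at the transition state of the endo meta path, C1-C5 is less advanced than C3-C2, and at the transition state of the exo meta path, C1-C5 is less advanced than C3-C2.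

How balanced are the two bonds when put on one scale? The calculation sets the paths out by that measure: in rising order of the synchronicity at the transition state: the endo ortho path, 0.53, and the exo ortho path, 0.56, about the same; the exo meta path, 0.67, and the endo meta path, 0.70, about the same.

Where do the saddle points stand along their paths? The transition state is central in all four paths.

The products remain to be compared, each relaxed and apart from any partner. In rising order of the reaction energy in electronic energy between the separate, relaxed molecules of the two sides at ωB97M-V/def2-TZVP//B3LYP-D3(BJ)/def2-SVP in the gas phase: the endo meta path, -17.7 kcal/mol, and the exo meta path, -17.6 kcal/mol, about the same; the endo ortho path, -15.1 kcal/mol, and the exo ortho path, -14.6 kcal/mol, about the same.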